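`C[C@@H:6]1[CH:4]=[C:3](CC#N)[CH2:5][C:2]1=[O:9]`

A methyl group stands on C6 and a cyanomethyl group on C3 in the reaction as drawn, `C[C@@H:6]1[CH:4]=[C:3](CC#N)[CH2:5][C:2]1=[O:9]>>C/[CH:6]=[CH:4]\[C:3](CC#N)=[CH2:5].[C-:2]#[O+:9]`. The reactant ring has five members. C6 and C5 are the two neighbours of the carbonyl carbon C2, and C4 and C3 carry the ring double bond. C6-C2 and C5-C2 break, and C2 leaves with O9 as carbon monoxide. C6-C4 and C3-C5 each rise to a double bond, and C4-C3 drops to a single bond.

As drawn, from left to right, this step is a cheletropic loss of carbon monoxide from a cyclic ketone to a diene.

Looking only at the drawing, a forecaster had to judge how much heat this would take. The forecaster reasoned that breaking two carbon-carbon bonds at once would get only modest help from the new conjugation. The forecaster judged that the methyl group would weaken its bond to C2 marginally. It thought the cyanomethyl group too remote to matter. It expected a barrier close to that of an unactivated ring of this type, lowered a little by the alkyl substitution. For the overall balance, the forecaster reasoned that two single bonds would be traded for the third bond of carbon monoxide and the diene conjugation. It thought that opening the ring would help. It also thought the position forced on the methyl group in the diene would cost a little. The forecaster concluded that the reaction would be uphill in electronic energy.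

Now for the numbers: the level is ωB97M-V/def2-TZVP//B3LYP-D3(BJ)/def2-SVP in the gas phase and the energies are given in electronic energy, unless something else is named; a barrier is counted from the reactant at its lowest located minimum. The climb from the ketone to the saddle point comes out as a barrier in electronic energy above the reactant at its lowest located minimum at ωB97M-V/def2-TZVP//B3LYP-D3(BJ)/def2-SVP in the gas phase that comes to 60.5 kcal/mol. The blind forecast of 45.0 kcal/mol for the barrier in electronic energy above the reactant at its lowest located minimum at ωB97M-V/def2-TZVP//B3LYP-D3(BJ)/def2-SVP in the gas phase lies 15.5 kcal/mol under the calculated value.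

The first correction is zero-point energy: going from electronic energy to electronic energy with zero-point energy at B3LYP-D3(BJ)/def2-SVP in the gas phase lowers the barrier, counted from the reactant at its lowest located minimum, by 2.7 kcal/mol. That leaves a barrier in electronic energy with zero-point energy above the reactant at its lowest located minimum at ωB97M-V/def2-TZVP//B3LYP-D3(BJ)/def2-SVP in the gas phase that comes to 57.8 kcal/mol. Enthalpy comes next, with a barrier in enthalpy above the reactant at its lowest located minimum at ωB97M-V/def2-TZVP//B3LYP-D3(BJ)/def2-SVP in the gas phase that comes to 58.3 kcal/mol. The harmonic treatment of free energy gives a barrier in free energy (harmonic, 1 atm) above the reactant at its lowest located minimum at ωB97M-V/def2-TZVP//B3LYP-D3(BJ)/def2-SVP in the gas phase that comes to 56.2 kcal/mol.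

The treatment of low modes after Grimme gives each vibration an entropy between that of a harmonic oscillator and that of a free rotor, the softer the vibration the closer to the rotor, while zero-point energy and enthalpy stay harmonic. With those low modes the saddle point stands at a barrier in free energy (low modes after Grimme, 1 atm) above the reactant at its lowest located minimum at ωB97M-V/def2-TZVP//B3LYP-D3(BJ)/def2-SVP in the gas phase that comes to 56.8 kcal/mol. The standard state is the remaining setting. The harmonic route then gives a barrier in free energy (harmonic, 1 M) above the reactant at its lowest located minimum at ωB97M-V/def2-TZVP//B3LYP-D3(BJ)/def2-SVP in the gas phase that comes to 56.2 kcal/mol. The low-mode route gives a barrier in free energy (low modes after Grimme, 1 M) above the reactant at its lowest located minimum at ωB97M-V/def2-TZVP//B3LYP-D3(BJ)/def2-SVP in the gas phase that comes to 56.8 kcal/mol.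

The count can also start from where the path itself begins, and there the calculation has a barrier in electronic energy above the minimum at the reactant end of the path at ωB97M-V/def2-TZVP//B3LYP-D3(BJ)/def2-SVP in the gas phase that comes to 59.9 kcal/mol.

The step as a whole, from the ketone to the diene `C=C(/C=C\C)CC#N` and carbon monoxide `[C-]#[O+]`, carries a 26.4 kcal/mol reaction energy in electronic energy between the separate, relaxed molecules of the two sides at ωB97M-V/def2-TZVP//B3LYP-D3(BJ)/def2-SVP in the gas phase. The blind forecast of 8.0 kcal/mol for the reaction energy in electronic energy between the separate, relaxed molecules of the two sides at ωB97M-V/def2-TZVP//B3LYP-D3(BJ)/def2-SVP in the gas phase lies 18.4 kcal/mol under the calculated value.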